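The bonds to be made and broken are read from the labelled reaction `O=C1CC[N+:4](=[CH2:6])[N-:8]1.[CH:2]#[CH:1]>>O=C1CC[N:4]2[CH2:6][CH:2]=[CH:1][N:8]12`. The step drawn here, read from left to right, is a 1,3-dipolar cycloaddition of an azomethine imine to an alkyne. Two bonds form, C6-C2 and N8-C1. C6-N4 drops to a single bond, and C2-C1 drops to a double bond. The first reactant, `[CH2:6]=[N+:4]1CCC(=O)[N-:8]1`, is a five-membered ring of two adjacent nitrogen atoms, two methylene groups and a carbonyl carbon. N4 bears the positive charge and a methylene group outside the ring, C6, joined to it by a double bond; N8 bears the negative charge and is bonded to the carbonyl carbon. The other reactant, `[CH:2]#[CH:1]`, is ethyne, with one hydrogen on each of C1 and C2. The product, `O=C1CC[N:4]2[CH2:6][CH:2]=[CH:1][N:8]12`, is uncharged and has two five-membered rings that share a nitrogen-nitrogen bond. The new ring runs from N4 through the methylene carbon C6 and the alkene carbons C2 and C1 to N8. Both levels are run on one set of geometries, from B3LYP-D3(BJ)/def2-SVP; the comparison is of electronic energies in the gas phase; a reaction energy is the difference between the separate, relaxed molecules of the two sides. For this step the calculation gives a reaction energy of -62.1 kcal/mol at B3LYP-D3(BJ)/def2-SVP and of -53.3 kcal/mol at B3LYP-D3(BJ)/def2-TZVP: a shift of +8.8 kcal/mol. In this class, with 448 steps counted, the shift has a median of +9.2 kcal/mol, eight of ten from +8.2 kcal/mol to +10.2 kcal/mol; among those counted, this step lies inside that span. As to a further step of the class, the reaction energy at B3LYP-D3(BJ)/def2-TZVP is estimated as the one at B3LYP-D3(BJ)/def2-SVP plus 9.2 kcal/mol, allowing 1.0 kcal/mol, that span's farthest reach from its median; it is the shift's spread that the margin measures: how near either level comes to the true value is another matter. For this step the rule yields -62.1 kcal/mol plus 9.2 kcal/mol, that is -52.9 kcal/mol, where B3LYP-D3(BJ)/def2-TZVP gives -53.3 kcal/mol; the two values lie 0.4 kcal/mol apart, inside the margin; if the 9.2 kcal/mol is left out, the gap comes to 8.8 kcal/mol.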